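`C[C:4](C)(O)[C:5](C)(C)[NH:1][CH3:7]`

C4 carries a hydroxyl group and two methyl groups. C5, next to it, carries two methyl groups and N1, and N1 carries a hydrogen and the methyl carbon C7, which holds the migrating hydrogen H7. The whole change as drawn is `C[C:4](C)(O)[C:5](C)(C)[NH:1][CH3:7]>>C[C-:5](C)[NH+:1]=[CH2:7].C[CH:4](C)O`. What does the drawing guarantee, and no more? C4-H7 forms, C4-C5 breaks, C7-H7 breaks and C7-N1 rises to a double bond, while C5 ends with a formal negative charge and N1 with a formal positive one. At the transition state the reacting atoms form a ring of five atoms.

The forecaster reasoned that a separated charge pair in the gas phase would make the step strongly endothermic. It concluded that the transition state would be late, with C4-C5 largely broken and C4-H7 nearly complete. The forecaster argued that C4 would have no room for H7 until it had shed C5. It expected C4-C5 to stretch first and H7 to swing across only then. The forecaster pictured this as two stages through a single saddle point. The forecaster judged the barrier from the charge-separated product and from bonds that it took to be unactivated, mistakenly in the case of C7-H7, which is α to the amine nitrogen.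

None of that should be taken on trust. What follows is electronic energy at B3LYP-D3(BJ)/def2-SVP in the gas phase wherever nothing else is named, with each barrier counted from the minimum at the reactant end of the path. Likewise, by bond order is meant the Wiberg bond order in the IAO basis.

Does C4-C5 still look like a bond at the foot of the stretch, and how far off is H7 from C4? At 1% of the stretch of the path in which the bonds change the electronic energy at B3LYP-D3(BJ)/def2-SVP in the gas phase is 30.0 kcal/mol above the minimum at the reactant end of the path, with C4-H7 at 2.59 Å (bond order 0.01), C4-C5 at 1.95 Å (0.78), C7-H7 at 1.10 Å (0.94).

Do C4-C5 and C7-H7 change as a pair, or one after the other? Along the path C4-C5 changes before C7-H7. Where does each pass the midpoint of its change? C4-C5 reaches half of its change at 52% of the stretch of the path in which the bonds change, and C7-H7 reaches half of its change at 86% of that stretch. Turning to C4 itself, the blind forecast that C4-C5 would change before C4-H7 along the path holds: along the path C4-H7 lags behind C4-C5.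

Does H7 leave C7 and reach C4 as one motion, or as two separate moves? Along the path C4-H7 and C7-H7 change together. The blind forecast that the path would run in two stages does not hold: the path runs in one stage.

Has H7 come within reach of C4 further up the climb, and does C7-H7 still stand? At 75% of the stretch of the path in which the bonds change the electronic energy at B3LYP-D3(BJ)/def2-SVP in the gas phase is 68.9 kcal/mol above the minimum at the reactant end of the path, with C4-H7 at 1.85 Å (bond order 0.16), C4-C5 at 2.83 Å (0.33), C7-H7 at 1.15 Å (0.79). The point at 75% of that stretch is not the path's end: its energy stands 37.5 kcal/mol above the minimum at the product end of the path. The calculation gives a reaction energy of 31.4 kcal/mol in electronic energy between the minima at the two ends of the path at B3LYP-D3(BJ)/def2-SVP in the gas phase.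

Where along the stretch does the transition state lie? The transition state lies at 83% of the stretch of the path in which the bonds change. The blind forecast that the transition state would be late does not hold: judged by how far the bond changes have come at the transition state, 48% on average (under 40% early, over 60% late), the transition state is central; the per cent of the stretch says where it lies on the way, which is another measure. Which has come further there, C4-C5 or C7-H7? C4-C5 is further along than C7-H7 at the transition state.

And how high is that saddle point? The calculation puts it at a barrier of 80.2 kcal/mol in electronic energy above the minimum at the reactant end of the path at ωB97M-V/def2-TZVP//B3LYP-D3(BJ)/def2-SVP in the gas phase, and the path's own figure is a barrier of 70.2 kcal/mol in electronic energy above the minimum at the reactant end of the path at B3LYP-D3(BJ)/def2-SVP in the gas phase. The blind forecast of 62.0 kcal/mol for the barrier in electronic energy above the minimum at the reactant end of the path at B3LYP-D3(BJ)/def2-SVP in the gas phase lies 8.2 kcal/mol under the calculated value. With the geometries unchanged, a better level, ωB97M-V/def2-TZVP, gives this step a reaction energy of +41.3 kcal/mol.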